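`CC(=O)[N-:9]/[N+:4](C)=[N:8]/C1CC1.Cl[C:3]#[CH:6]`

An acetyl group sits on N9, a methyl group on N4 and a cyclopropyl group on N8 of `CC(=O)[N-:9]/[N+:4](C)=[N:8]/C1CC1`, where N9 carries the formal negative charge, N4 the formal positive charge, and N4 and N8 share a double bond. The other reactant, `Cl[C:3]#[CH:6]`, is chloroacetylene: a triple bond between C3, which bears the chlorine, and C6, which bears the hydrogen. The product side is `CC(=O)[N:9]1[N:4](C)[N:8](C2CC2)[C:3](Cl)=[CH:6]1`.

As drawn, from left to right, this step is a 1,3-dipolar cycloaddition of an azimine to an alkyne.

Which bonds are new on the product side? Two bonds form: N8-C3 ties the cyclopropyl-bearing nitrogen to the chlorine-bearing carbon, and N9-C6 ties the acetyl-bearing nitrogen to the hydrogen-bearing carbon.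

Which bonds are gone? No drawn bond breaks, and no atom leaves. N8-N4 drops to a single bond. C3-C6 is a triple bond in the alkyne and a double bond in the product.

What does the new ring contain? It is a five-membered ring of three nitrogens in a row and two carbons. N4, with its methyl group, stands between N9 and N8, and no atom of the product carries a formal charge.

By reaction energy is meant the difference between the separate, relaxed molecules of the two sides; one set of geometries, optimised at B3LYP-D3(BJ)/def2-SVP, serves both levels; electronic energies in the gas phase are used throughout. The reaction energy of this step is -70.2 kcal/mol at B3LYP-D3(BJ)/def2-SVP, -60.7 kcal/mol at B3LYP-D3(BJ)/def2-TZVP: a shift of +9.5 kcal/mol. In this class, with 413 steps counted, the shift has its median at +9.5 kcal/mol; +7.8 kcal/mol to +11.4 kcal/mol holds eight of ten; this step is among those counted and lies inside that span. For a further step in this class, add 9.5 kcal/mol to the value at B3LYP-D3(BJ)/def2-SVP, and the result estimates that step's reaction energy at B3LYP-D3(BJ)/def2-TZVP, usually to within 1.9 kcal/mol, that span's farthest reach from its median; that margin is on the change of level alone. Worked on this step, -70.2 kcal/mol plus 9.5 kcal/mol makes -60.7 kcal/mol: the value at B3LYP-D3(BJ)/def2-TZVP, to the tenth.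

How often such an estimate holds was counted on some computed cases of the class; for further cases it may hold less often.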